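I write the step down: `C=C/[CH:3]=[N+:1](/C)[O-:4].CCCC[C:9]#[CH:8]>>C=C[C@@H:3]1[N:1](C)[O:4][CH:8]=[C:9]1CCCC`. Now I read the groups off it. C3 carries a vinyl group and one hydrogen, and it is double-bonded to N1. N1 carries a methyl group and O4. N1 has the formal positive charge and O4 the formal negative charge. On the other partner, C9 carries a butyl chain and C8 carries one hydrogen, and a triple bond joins the two. As drawn, from left to right, this step is a 1,3-dipolar cycloaddition of a nitrone to an alkyne.

Now the bonds. Two bonds form: C3-C9 and O4-C8. C3-N1 drops to a single bond. C9-C8 is drawn triple on the left and double on the right. The drawn product holds a ring of five atoms. C3 sits in that ring with its vinyl group, C9 with its butyl chain and N1 with its methyl group. O4 is bonded to N1 and C8 on the right. The formal charges are gone there.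

That settles the drawing. I want numbers now, so I fix my terms: the setting, unless another is named: electronic energy, B3LYP-D3(BJ)/def2-SVP, the gas phase, with a barrier measured from the complex of the two partners. For the bonds, the bond orders are of Wiberg's kind, in the IAO basis.

Where does the transition state lie on the path? 42% of the stretch of the path in which the bonds change lies before the transition state. I look at C3-C9 and O4-C8 at that point. 42% into the stretch of the path in which the bonds change, the electronic energy at B3LYP-D3(BJ)/def2-SVP in the gas phase stands at 17.9 kcal/mol above the complex of the two partners; C3-C9 is 2.24 Å long (bond order 0.32), O4-C8 is 2.00 Å long (0.38). What barrier does that make? For the climb, the calculation gives a barrier that comes to 17.9 kcal/mol above the complex of the two partners, in electronic energy at B3LYP-D3(BJ)/def2-SVP in the gas phase. Beside it stands a barrier that comes to 20.5 kcal/mol above the complex of the two partners, in electronic energy at ωB97M-V/def2-TZVP//B3LYP-D3(BJ)/def2-SVP in the gas phase.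

How far have the two forming bonds come at that point? The two forming bonds have made 34% of their change in bond order at the transition state, on average: by that measure (under 40% early, over 60% late) it is early; where it lies on the way, in per cent of the stretch, is another measure. Which of the two has come further there? At the transition state, O4-C8 and C3-C9 are about equally far along. Do the bonds change together or one after the other? Along the path O4-C8 and C3-C9 change together. When has each one made its mid-way change? C3-C9 has made half of its change by 55% of the stretch of the path in which the bonds change, and O4-C8 has made half of its change by 54% of that stretch. Along the path the bonds change in one stage.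

I stay with C3-C9 and O4-C8 and move onward. 98% into the stretch of the path in which the bonds change, the electronic energy at B3LYP-D3(BJ)/def2-SVP in the gas phase stands at 24.1 kcal/mol below the complex of the two partners; C3-C9 is 1.60 Å long (bond order 0.92), O4-C8 is 1.42 Å long (1.00). At 98% of that stretch the path is not yet at its end: the energy there lies 10.7 kcal/mol above the minimum at the product end of the path. The calculation finds a reaction energy that comes to -34.8 kcal/mol between the minima at the two ends of the path, in electronic energy at B3LYP-D3(BJ)/def2-SVP in the gas phase.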